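Which bonds have to be made and broken in this step, `C[c:3]1[n:6][n:7](-c2cccc(-c3ncco3)c2)[c:8](=O)[o:9]1>>C[C:3]#[N+:6][N-:7]c1cccc(-c2ncco2)c1.O=[C:8]=[O:9]`?

As drawn, from left to right, this step is a loss of carbon dioxide from a 1,3,4-oxadiazol-2(3H)-one to a nitrile imine.

Two bonds break, C3-O9 and N7-C8, and the drawing shows none made. Start with the reactant. It is a five-membered ring whose atoms run C3, N6, N7, C8, O9 and back to C3. C3 carries a methyl group and is drawn with a double bond to N6. N6 is bonded to N7 by a single bond and has no substituent. N7 carries a phenyl ring, and that ring holds an oxazole ring at the meta position, joined through the oxazole carbon that lies between its nitrogen and its oxygen. C8 carries a carbonyl oxygen outside the ring, and O9 is the ring oxygen between C8 and C3.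

Breaking the two bonds opens the ring into two molecules. One is carbon dioxide, made up of C8, its carbonyl oxygen and O9; C8-O9 rises to a double bond. The other is a chain: the methyl group on C3, C3 joined to N6 by a triple bond, N6 joined to N7, and N7 bearing the aryl group. In this molecule N6 carries a formal positive charge and N7 a formal negative charge, and the molecule as a whole is neutral.

One level serves throughout, B3LYP-D3(BJ)/def2-SVP, and the energies are electronic; every structure stays as optimised in the gas phase; a solvent model changes the energy alone; the zero of every barrier is the reactant at its lowest located minimum.

In the gas phase this step's barrier is 53.5 kcal/mol; in a conductor-like polarizable continuum model of toluene it is 51.4 kcal/mol: the change of medium shifts the barrier by -2.1 kcal/mol.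

With 111 steps of this class counted, the shift of the barrier has -2.1 kcal/mol as its median and -2.8 kcal/mol to -1.4 kcal/mol as the span of eight in ten; this step, itself counted, lies within that span.

If a further step of this class is in question, its barrier in the gas phase less 2.1 kcal/mol stands for the one in the conductor-like model of toluene, plus or minus 0.7 kcal/mol (so far does the span reach from its median); the margin is as wide as the shift scatters in the class and says nothing of a model's accuracy.

For the step at hand, 53.5 kcal/mol less 2.1 kcal/mol gives 51.4 kcal/mol, the very value computed in the conductor-like model of toluene, to the tenth; without the 2.1 kcal/mol of the rule the gap is 2.1 kcal/mol.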